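How high is the barrier for moving this hydrogen, and how far does that number differ from one level of theory to another?

Begin with the bonds that have to be made and broken in `C=C(c1ccoc1)/[CH:8]=[CH:3]\[CH:9]=[CH:6]/[CH3:4]>>C=C(c1ccoc1)[CH2:8]/[CH:3]=[CH:9]\[CH:6]=[CH2:4]`: H4-C8 forms and H4-C4 breaks. Now read along the chain. In the reactant, C4 is the methyl carbon at one end of a run of five carbons, and H4 is one of its hydrogens. C8 stands at the other end of that run, joined to the carbon that carries the methylene group and the five-membered ring with its oxygen. The drawn double bonds move as well. C4-C6 and C9-C3 each rise to a double bond, while C6-C9 and C3-C8 each drop to a single bond. As drawn, from left to right, this step is a [1,5]-sigmatropic hydrogen shift.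

Three questions are open. How high is the saddle point for this shift? What do other levels give for it? What separates the two ends of the path?

The saddle point and the minima on both sides were optimised at B3LYP-D3(BJ)/def2-SVP, and every other level here is a single point on those structures. For the energies, the level is B3LYP-D3(BJ)/def2-SVP in the gas phase, the energies are given in electronic energy and a barrier is counted from the reactant at its lowest located minimum, unless something else is named. For the passage of H4 from C4 to C8, the calculation finds a barrier that comes to 38.2 kcal/mol above the reactant at its lowest located minimum, in electronic energy at B3LYP-D3(BJ)/def2-SVP in the gas phase. Swapping the basis set, a single point on the same structures yields a barrier that comes to 39.7 kcal/mol above the reactant at its lowest located minimum, in electronic energy at B3LYP-D3(BJ)/def2-TZVP//B3LYP-D3(BJ)/def2-SVP in the gas phase. The third level brings a barrier that comes to 40.4 kcal/mol above the reactant at its lowest located minimum, in electronic energy at ωB97X-D/6-311+G(d,p)//B3LYP-D3(BJ)/def2-SVP in the gas phase.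

Now the two ends of the path. Starting again from the level of the geometry, there is a 3.2 kcal/mol reaction energy between the reactant and the product, each at its lowest located minimum, in electronic energy at B3LYP-D3(BJ)/def2-SVP in the gas phase. The swapped basis set brings a 2.8 kcal/mol reaction energy between the reactant and the product, each at its lowest located minimum, in electronic energy at B3LYP-D3(BJ)/def2-TZVP//B3LYP-D3(BJ)/def2-SVP in the gas phase. The third level brings a 2.0 kcal/mol reaction energy between the reactant and the product, each at its lowest located minimum, in electronic energy at ωB97X-D/6-311+G(d,p)//B3LYP-D3(BJ)/def2-SVP in the gas phase.

How far does each single point stand from the barrier at the level of the geometry? Taking the levels in the same order, in electronic energy in the gas phase, the change from B3LYP-D3(BJ)/def2-SVP to B3LYP-D3(BJ)/def2-TZVP//B3LYP-D3(BJ)/def2-SVP raises the barrier, counted from the reactant at its lowest located minimum, by 1.5 kcal/mol. In electronic energy in the gas phase, the change from B3LYP-D3(BJ)/def2-SVP to ωB97X-D/6-311+G(d,p)//B3LYP-D3(BJ)/def2-SVP raises the barrier, counted from the reactant at its lowest located minimum, by 2.2 kcal/mol.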